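What correction does the reaction energy of this step take, and what margin goes with it on a further step?

Start from the drawing, and from the groups at the atoms that react: `COC(=O)[c:3]1c(=O)o[cH:9][cH:1][cH:7]1.N#CC[CH:5]=[CH2:2]>>COC(=O)[C@:3]12C(=O)O[C@H:9]([CH:1]=[CH:7]1)[C@@H:5](CC#N)[CH2:2]2`. The step drawn here, read from left to right, is a Diels-Alder reaction of a 2-pyrone with an alkene.

The pyrone is a six-membered ring of five carbons and one oxygen, with a carbonyl group on the carbon beside that oxygen. C3 carries the methyl ester group and stands next to the ring's carbonyl carbon. C9 carries one hydrogen and is bonded to the ring oxygen. The other partner is a short chain that ends in a cyano group. C2 is its methylene end, and C5 carries one hydrogen and the cyanomethyl group.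

On the product side the two molecules have become one, a bicycle. C3-C2 is a new bond, joining the ester-bearing carbon to the methylene end. C9-C5 is a new bond, joining the carbon on the ring oxygen to the carbon with the cyanomethyl group. C2-C5 drops to a single bond. C3-C7 drops to a single bond as well, and so does C1-C9. C7-C1 rises to a double bond. As drawn, C3 and C9 are the bridgeheads of the product, and C3, C9 and C5 are its stereocentres.

Throughout this class two molecules become one; a single level serves throughout, B3LYP-D3(BJ)/def2-SVP in the gas phase, for geometries and harmonic frequencies too; both reaction energies are taken between the separate, relaxed molecules of the two sides, the reactant side's energy being taken off the product side's. This step's reaction energy: -27.2 kcal/mol in electronic energy, -22.6 kcal/mol with zero-point energy; the correction is +4.6 kcal/mol. Zero-point energy is what vibrations hold even at absolute zero; two molecules end as one, so free motion has turned into further vibrations, and the product side holds more zero-point energy. Leaving the class aside and counting all 22,029 computed steps in which two molecules become one, none larger than 28 non-hydrogen atoms, the corrections centre on a median of +4.5 kcal/mol, with four in five between +3.4 kcal/mol and +5.6 kcal/mol; a step of an unknown class can go by this: add 4.5 kcal/mol to its electronic reaction energy, give or take 1.1 kcal/mol. That margin comes from the classes counted, most of them cycloadditions, and holds less often outside them. Narrowed to this class (317 counted steps) the median correction is +4.5 kcal/mol and four in five fall between +4.1 kcal/mol and +4.9 kcal/mol; the step told here stands inside that range. On a further step of the class the estimate of the reaction energy with zero-point energy is its electronic reaction energy plus 4.5 kcal/mol, give or take 0.4 kcal/mol (how far that range reaches from its median); the margins told here describe the correction's spread, not the reaction energy's accuracy. Worked on this step, the rule by the count of molecules gives -22.7 kcal/mol; computed: -22.6 kcal/mol; 0.1 kcal/mol apart, inside the count's margin of 1.1 kcal/mol. Worked with the class's median, -27.2 kcal/mol plus 4.5 kcal/mol comes to -22.7 kcal/mol, 0.1 kcal/mol from the computed -22.6 kcal/mol, inside the class's margin of 0.4 kcal/mol; here the two rules come equally near.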